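From `C/[N+:4]([CH2-:1])=[CH:6]/C.Cl[C:8]#[CH:7]>>C[N:4]1[CH2:1][CH:7]=[C:8](Cl)[C@@H:6]1C` alone, the first thought would be of a strongly nucleophilic partner meeting a weak acceptor. As drawn, from left to right, this step is a 1,3-dipolar cycloaddition of an azomethine ylide to an alkyne. Partner A is `[CH2-:1]/[N+:4](C)=[CH:6]\C`, which bears C1, N4 and C6, and partner B is `[CH:7]#[C:8]Cl`, which bears C7 and C8.

The drawn structures fix the atoms that matter. In partner A, N4 carries a methyl group and the formal positive charge. C1 is a methylene end with the formal negative charge, and C6 carries a methyl group and is joined to N4 by a double bond. In partner B, a triple bond joins C7, which carries a hydrogen, to C8, which carries the chlorine. C6-C8 and C1-C7 form in the same step, C6-N4 drops to a single bond and C8-C7 drops to a double bond. The product ring holds five atoms: N4, C1, C7, C8 and C6.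

The forecaster reasoned that partner A should be a highly nucleophilic dipole with a small frontier-orbital gap toward the alkyne. The electronic part of the barrier should then be low. Partner B should be a weak acceptor, only mildly polarized by the inductive pull of the chlorine. The forecaster reasoned that the entropic cost of bringing two molecules together would be the main thing raising the free-energy barrier. The forecaster inferred a value for the barrier from these points.

The two forming bonds were expected to differ. As the unsubstituted end of partner A, C1 should be both the more exposed and the more nucleophilic carbon. The methyl group on C6 would stand in the way of the incoming alkyne and should slightly reduce the share of charge on that carbon. C7 should likewise be the unencumbered end of partner B, whereas C8 would be encumbered by its chlorine. The forecaster concluded that C1-C7 should be further advanced at the transition state and that C6-C8 should trail it. Both forming bonds were expected to be long at that point. The forecaster reasoned that a strongly exergonic step with a low barrier should have an early transition state.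

What follows is free energy (low modes after Grimme, 1 atm) at M06-2X/def2-TZVP on geometries from B3LYP-D3(BJ)/def2-SVP in the gas phase, with each barrier counted from the separated molecules, wherever nothing else is named. For the step as drawn, the calculation gives a barrier of 13.2 kcal/mol at M06-2X/def2-TZVP//B3LYP-D3(BJ)/def2-SVP in the gas phase, in free energy (low modes after Grimme, 1 atm), above the separated molecules. The blind forecast of 16.5 kcal/mol for the barrier in free energy (low modes after Grimme, 1 atm) above the separated molecules at M06-2X/def2-TZVP//B3LYP-D3(BJ)/def2-SVP in the gas phase lies 3.3 kcal/mol over the calculated value. The passage from the two partners to the ring comes with a -71.0 kcal/mol reaction energy at M06-2X/def2-TZVP//B3LYP-D3(BJ)/def2-SVP in the gas phase, in free energy (low modes after Grimme, 1 atm), between the separate, relaxed molecules of the two sides. The path runs in one stage.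

The geometry of the saddle point comes next. The optimised structure has a C6-C8 distance of 2.49 Å at the transition state. The forecast of 2.48 Å for C6-C8 is 0.01 Å shorter than the calculated value and counts as a hit. The other new bond appears in that structure as a C1-C7 distance of 2.69 Å. The forecast of 2.25 Å for C1-C7 is 0.44 Å shorter than the calculated value. Side by side, C6-C8 at the transition state, 2.49 Å, is shorter than C1-C7, 2.69 Å. By these lengths, the forecast that C1-C7 would be further advanced than C6-C8 does not hold. The finished ring has a C6-C8 distance of 1.51 Å at the product end of the path and a C1-C7 distance of 1.50 Å.

Lengths give one measure of the saddle point, and bond orders give another. By bond order is meant the Wiberg bond order in the IAO basis, by charge the IAO charge, at B3LYP-D3(BJ)/def2-SVP. For the two forming bonds, the bond order of C6-C8 at the transition state, 0.18, and that of C1-C7, 0.17, are about the same. The framework of partner A shows C6-N4 with a bond order of 1.34 at the transition state and C1-N4 with a bond order of 1.35. The triple bond of partner B appears as C8-C7 with a bond order of 2.63.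

The charges on the four carbons at the ring-closing positions can be read in pairs. The methylene end shows a charge of -0.43 e on C1 at the reactant end of the path and a charge of -0.33 e on C1 at the transition state. The methyl-bearing end of partner A shows a charge of -0.17 e on C6 at the reactant end of the path and a charge of -0.13 e on C6 at the transition state. On partner B, the calculation has a charge of -0.23 e on C7 at the reactant end of the path and a charge of -0.28 e on C7 at the transition state. The chlorine-bearing carbon shows a charge of -0.11 e on C8 at the reactant end of the path and a charge of -0.14 e on C8 at the transition state.

How far have the forming bonds come? C6-C8 has covered 17% of the way to its product bond order, and C1-C7 has covered 15% of the way to its product bond order. The two forming bonds have made 16% of their change in bond order on average. C6-C8 and C1-C7 are about equally far along at the transition state, and the calculation assigns a synchronicity of 0.94 at the transition state. As to the place of the saddle point along the path, the blind forecast that the transition state would be early holds: this is an early transition state.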